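`[CH:5]#[N+:4][NH-:8].FC(F)C[C:9]#[CH:2]`

Five atoms make up the ring in which the bonds change: C5, N4 and N8 from one partner, C9 and C2 from the other. Drawn out, the reaction is `[CH:5]#[N+:4][NH-:8].FC(F)C[C:9]#[CH:2]>>FC(F)C[c:9]1[cH:5][n:4][nH:8][cH:2]1`. The step drawn here, read from left to right, is a 1,3-dipolar cycloaddition of a nitrile imine to an alkyne.

Take the partners one at a time. The nitrile imine `[CH:5]#[N+:4][NH-:8]` is a chain of three atoms: C5 carries a hydrogen and is tied to N4 by a triple bond, N4 carries the formal plus charge, and N8 carries a hydrogen and the formal minus charge. The alkyne `FC(F)C[C:9]#[CH:2]` has its triple bond between C9 and C2. C2 is the end carbon and carries a hydrogen; C9 carries the side chain, a methylene that leads on to a carbon with two fluorines. That side chain comes through the reaction with its bonds as drawn, and it stays on C9 in the product `FC(F)C[c:9]1[cH:5][n:4][nH:8][cH:2]1`.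

Reading across the drawing, two bonds form. C5-C9 closes one side of the ring, and N8-C2 closes the other. In the product N4 stands between C5 and N8, and C2 and C9 remain neighbours, so the ring reads C5, N4, N8, C2, C9 going round. The hydrogens on C5, N8 and C2 stay where they are. A chemist planning this ring wants to know where the top of the path lies and what it costs.

Now the ground rules for the numbers: the level is B3LYP-D3(BJ)/def2-SVP in the gas phase, the energies are given in electronic energy and a barrier is counted from the complex of the two partners, unless something else is named. For the bonds, by bond order is meant the Wiberg bond order in the IAO basis, by charge the IAO charge.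

Where does the transition state lie? The transition state lies at 22% of the stretch of the path in which the bonds change. Look there at the pairs C5 with C9 and N8 with C2: 22% of the way along the stretch of the path in which the bonds change, the electronic energy at B3LYP-D3(BJ)/def2-SVP in the gas phase lies 10.7 kcal/mol above the complex of the two partners; C5-C9 measures 2.32 Å (bond order 0.23), N8-C2 measures 2.39 Å (0.21).

How high is that climb? The climb comes out as a 10.7 kcal/mol barrier above the complex of the two partners, in electronic energy at B3LYP-D3(BJ)/def2-SVP in the gas phase. The second figure for the same climb is a 12.0 kcal/mol barrier above the complex of the two partners, in electronic energy at ωB97M-V/def2-TZVP//B3LYP-D3(BJ)/def2-SVP in the gas phase.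

How far have the forming bonds moved at that point? At the transition state the two forming bonds stand, on average, at 17% of their change in bond order; under 40% counts as early and over 60% as late, so it is early; the per cent of the stretch measures something else, the place on the way. Along the path the bonds change in one stage.

Now take the same pairs, C5 with C9 and N8 with C2, further on: 77% of the way along the stretch of the path in which the bonds change, the electronic energy at B3LYP-D3(BJ)/def2-SVP in the gas phase lies 54.8 kcal/mol below the complex of the two partners; C5-C9 measures 1.59 Å (bond order 1.05), N8-C2 measures 1.78 Å (0.94).

At 77% of that stretch the path is not yet at its end: the energy there lies 52.2 kcal/mol above the minimum at the product end of the path. Over the whole step the calculation gives a reaction energy that comes to -107.0 kcal/mol between the minima at the two ends of the path, in electronic energy at B3LYP-D3(BJ)/def2-SVP in the gas phase.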